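The bonds to be made and broken are read from `COC(=O)[C:4]1=[CH:8][C@@H:2]2[C:7](=O)[O:9][C@H:11]1[C:6](C(C)=O)=[CH:10]2>>COC(=O)[c:4]1[cH:8][cH:2][cH:10][c:6](C(C)=O)[cH:11]1.O=[C:7]=[O:9]`. The step drawn here, read from left to right, is a retro-Diels-Alder loss of carbon dioxide from the bicyclic adduct of a 2-pyrone and an alkyne. Two bonds break, C2-C7 and C11-O9, and no pair of atoms that is unbonded in the reactant becomes bonded. The reactant is a bicycle with bridgeheads C2 and C11, each bearing one hydrogen. Three two-atom bridges join these bridgeheads. One runs from C2 through C8 and C4 to C11 and holds the double bond C8-C4. Another runs from C2 through C10 and C6 to C11 and holds the double bond C10-C6. The third runs from C2 through C7 and O9 to C11; this is the lactone bridge, in which C7 carries a carbonyl oxygen and a single bond to O9. Taken in pairs, the bridges and bridgeheads make three six-membered rings. C4 carries a methyl ester group, C6 carries an acetyl group, and C8 and C10 each carry one hydrogen. Cleavage of C2-C7 and C11-O9 detaches the whole lactone bridge as one molecule, made up of C7, O9 and the carbonyl oxygen on C7. O9-C7, single in the reactant, rises to a double bond, and C7 now bears two doubly bonded oxygens in carbon dioxide. C2-C8, C2-C10, C4-C11 and C11-C6, drawn single in the reactant, gain double-bond character. C8-C4 and C10-C6, drawn double in the reactant, become bonds of the same new ring. That ring is a benzene ring of the six carbons C2, C8, C4, C11, C6 and C10, in which C11 stands between the ester-bearing C4 and the acetyl-bearing C6, and C2 now bears its hydrogen and no bond to C7. Counted from the reactant at its lowest located minimum; in this class one molecule passes through the saddle point; all at B3LYP-D3(BJ)/def2-SVP, geometries and harmonic frequencies too, as an ideal gas at 298.15 K and 1 atm. A Gibbs free energy of activation adds to the electronic barrier the changes in zero-point energy, thermal enthalpy and, times minus the temperature, entropy. 15.2 kcal/mol in electronic energy, 13.4 kcal/mol in free energy: a correction of -1.8 kcal/mol. By itself the entropy term is -0.2 kcal/mol: on one molecule's way to the saddle point, translation and nearly all rotation stay as they were. Four in five of 163 counted reactions of the class show a correction from -2.2 kcal/mol to -1.5 kcal/mol, median -1.9 kcal/mol; here it lies inside that range. For a further reaction of the class: its electronic barrier less 1.9 kcal/mol, margin 0.4 kcal/mol: enough in at least four of five counted reactions. Here: 15.2 kcal/mol less 1.9 kcal/mol leaves 13.3 kcal/mol, against 13.4 kcal/mol computed: 0.1 kcal/mol apart, inside the margin.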